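What the forecaster had in front of it was the drawing of the reaction: `C(CO[C@]([O-:5])([NH2+:2]CCC)c1c(c([nH]c([nH]1)=O)=O)[N+]([O-])=O)(F)(F)F.c1c[c:3]([nH:9]cc1)=[O:8]>>C(C(F)(F)F)O[C@]([OH:5])([NH:2]CCC)c1[nH]c(=O)[nH]c(=O)c1[N+](=O)[O-].[c:3]1([n:9]cccc1)[OH:8]`. Energies and distances were hidden from it. The drawing shows a proton relay via 2-pyridone which converts a zwitterionic tetrahedral adduct into the neutral one.

Any chemist can read the drawing. In the substrate, N2 bears H2 and a positive charge, and O5 bears a negative charge. Both atoms sit on one carbon, which also carries the trifluoroethoxy group and a ring with a nitro group. In the pyridone, N9 bears H9 and C3 bears O8. N2-H2 and N9-H9 break, O5-H9 and H2-O8 form, and O8-C3 drops to a single bond.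

The forecaster reasoned that separated charges would be poorly stabilised in the gas phase, so the substrate should lie high. It expected the move to the neutral adduct to be strongly downhill, even though the pyridone would pay a price for changing its tautomer. The forecaster argued that this drive would keep the barrier down. It also reasoned that the trifluoroethoxy group and the nitro-substituted ring would temper the alkoxide, and that this would keep the barrier from vanishing.

The forecaster judged that the transfer would be concerted but asynchronous. It reasoned that O5 would be the strongest driving force and would pull H9 first, so N9-H9 should be the more stretched bond. H2 was expected to move in response as negative charge built up on the pyridone unit, and N2-H2 should stretch less.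

Behind both energies and geometries stands OrbMol v2, a neural network potential. Gas-phase free energy (1 atm, 298 K, Grimme's treatment of low modes) is meant, counted from the reactant-side minimum; at the reactant end the molecules lie together as a single complex.

The step carries a reaction energy of -0.4 kcal/mol between the minima at either end, the products lying together as one complex. At this level and between these minima, the step is less downhill than the forecaster expected. To reach the saddle point, the molecules face a barrier that comes to 3.6 kcal/mol. The blind forecast of 3.0 kcal/mol for the barrier proved 0.6 kcal/mol too low. The start is one located arrangement of the partners, in one conformer, which need not be the lowest.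

Now the atoms that move. Of the two forming bonds, O5-H9 at the transition state, 1.36 Å, is longer than H2-O8, 1.13 Å. In the products these two bonds measure an O5-H9 distance of 1.00 Å at the product end of the path and an H2-O8 distance of 0.99 Å at the product end of the path. GFN2-xTB gave the bond orders, of Wiberg's kind. The saddle point has an O5-H9 bond order of 0.27 at the transition state and an H2-O8 bond order of 0.54. For the two breaking bonds, it has an N2-H2 bond order of 0.32 and an N9-H9 bond order of 0.61. The carbon-oxygen bond of the pyridone shows an O8-C3 bond order of 1.28.

For N2-H2, the reactants have N2-H2 of length 1.05 Å at the start of the path and the saddle point has N2-H2 measuring 1.39 Å in the transition structure. The forecast of 1.14 Å for N2-H2 came out 0.25 Å too short. For N9-H9, the reactants have an N9-H9 length of 1.04 Å at the path's start and the saddle point has N9-H9 measuring 1.14 Å in the transition state. The guess of 1.25 Å for N9-H9 proved 0.11 Å too long. The potential was built to copy ωB97M-V in def2-TZVPD. To match DFT on steps of this kind, the energy of the saddle point was lowered by three tenths of a kcal/mol. A hydrogen bond that is not drawn joins a hydrogen on nitrogen of the substrate to a nitro oxygen of the substrate at the start.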